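`C1CC([C@@H:7]2[O:3][O:2][O:5][CH2:8]2)C1`

The bonds that have to change, C8-C7, O2-O3, C8-O5 and O3-C7, are read off the labelled reaction `C1CC([C@@H:7]2[O:3][O:2][O:5][CH2:8]2)C1>>[O+:5]([O-:2])=[CH2:8].C1CC([CH:7]=[O:3])C1`. The step drawn here, read from left to right, is a cycloreversion of a primary ozonide to a carbonyl oxide and a carbonyl compound. The reactant `C1CC([C@H:7]2[CH2:8][O:5][O:2][O:3]2)C1` is a neutral molecule with two rings as drawn. Its five-membered ring holds the two carbons C7 and C8 and the three oxygens O3, O2 and O5, linked in the order C7, O3, O2, O5, C8, and closed by the bond between C8 and C7. Every bond of this ring is drawn single. The three oxygens form an unbroken chain with O2 at its centre, bonded to O3 on one side and to O5 on the other. C7 carries one hydrogen and a cyclobutyl group, attached through one carbon of that four-membered ring, and it is a stereocentre as drawn. C8 is a methylene carbon with two hydrogens. The cyclobutyl group has no labelled atom, and none of its bonds changes.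

Two ring bonds break: C8-C7, the one carbon-carbon bond of the five-membered ring, and O2-O3, one of its two oxygen-oxygen bonds. The ring divides into two fragments, one holding C7 and O3, the other holding C8, O5 and O2. The products are the carbonyl oxide `[CH2:8]=[O+:5][O-:2]` and the aldehyde `[O:3]=[CH:7]C1CCC1`. In the carbonyl oxide, C8-O5 rises to a double bond; O5 bears the formal positive charge and remains singly bonded to O2, now a terminal oxygen with the formal negative charge. In the aldehyde, O3-C7 rises to a double bond, and C7 bears its hydrogen, the cyclobutyl group and the terminal oxygen O3. In this class one molecule passes through the saddle point; level, geometries and harmonic frequencies: B3LYP-D3(BJ)/def2-SVP, gas phase; both barriers count from the reactant at its lowest located minimum. Vibrations keep half a quantum each even at absolute zero: the zero-point energy; its change on the way to the saddle point goes into the barrier. This reaction's barrier: 18.7 kcal/mol in electronic energy, 16.3 kcal/mol with zero-point energy; the correction is -2.4 kcal/mol. 32 reactions counted for the class: a median correction of -2.0 kcal/mol, four in five between -2.3 kcal/mol and -1.8 kcal/mol. A margin of 0.3 kcal/mol around the electronic barrier less 2.0 kcal/mol took in at least four in five of these reactions: keep it for a further reaction. 18.7 kcal/mol less 2.0 kcal/mol leaves 16.7 kcal/mol; computed: 16.3 kcal/mol; the gap, 0.4 kcal/mol, lies outside the margin.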